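`C[Si](C)(C)C[C@H:7]1[CH2:2][CH2:9][C:6]1=O`

C7-C2 and C9-C6 are the bonds that have to break in `C[Si](C)(C)C[C@H:7]1[CH2:2][CH2:9][C:6]1=O>>C[Si](C)(C)C[CH:7]=[C:6]=O.[CH2:2]=[CH2:9]`. No new bond forms between atoms that start apart. The remaining changes lie in two bonds that are already there: C7-C6 rises to a double bond, and C2-C9 rises to a double bond.

What is the starting structure? It is the cyclobutanone `C[Si](C)(C)C[C@H:7]1[CH2:2][CH2:9][C:6]1=O`, a four-membered ring of C7, C2, C9 and C6. C6 is the carbonyl carbon. C7 is its ring neighbour and bears a hydrogen and a trimethylsilylmethyl group, while C2 and C9 are plain methylene carbons. C7 is the one stereocentre as drawn.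

Where do the ring carbons go? C7 and C6 stay bonded and leave as the ketene `C[Si](C)(C)C[CH:7]=[C:6]=O`, in which C6 is doubly bonded to C7 and to its oxygen. C2 and C9 stay bonded and leave as ethene, `C=C`. C7 now has three neighbours, and the stereocentre is gone.

How is the ring divided? C7-C2 and C9-C6 share no atom, so the ring falls into two pairs of carbons. One molecule gives two, and every atom of the reactant is found again in the products. The silicon stands two bonds from C7, and none of its bonds is among those that change: the trimethylsilylmethyl group is carried over whole into the ketene.

What does this cleavage cost?

Each number in a solvent rests on single points at the gas-phase geometries, in electronic energy at B3LYP-D3(BJ)/def2-SVP, and is set against the gas phase; the barrier is counted from the minimum at the reactant end of the path; up to 0.5 kcal/mol counts as about the same. The calculation finds a barrier of 47.6 kcal/mol in the gas phase for this cleavage.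

With the conductor-like model, acetonitrile lowers the barrier by 2.3 kcal/mol; toluene lowers it by 1.2 kcal/mol. With SMD, acetonitrile lowers the barrier by 1.2 kcal/mol; toluene lowers it by 0.2 kcal/mol: the second counts as about the same as in the gas phase. Between the conductor-like model and SMD the barrier differs most for acetonitrile: by 1.1 kcal/mol, SMD's being the higher.

What of the carbons that carry the change?

Charges are IAO charges. The labelled atoms are the ring carbons as drawn, C7, C2, C9 and C6: at them C7-C2 and C9-C6 break, C7-C6 rises to a double bond and C2-C9 rises to a double bond. Signs aside, the labelled atoms bear about as much charge at the transition state as at the reactant end of the path. Of every 100 steps computed alike whose labelled atoms bear about as much charge, signs aside, at the transition state, acetonitrile in the conductor-like model lowers the barrier in 48, leaves it about the same in 35 and raises it in 17: this step is one of the 48 with the lower barrier; in SMD acetonitrile lowers this step's barrier.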